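Question: the reactants `C/[N:7]=[CH:5]/O` and `[H]/N=[C:1](/C)[O:6]C` can combine in two ways, so which bonds change in each channel, what does each saddle point look like, and how high are the two barriers?

Begin with the groups as drawn. In `[H]/N=[C:1](/C)[O:6]C` the carbon C1 carries a methyl group, an imine nitrogen with one hydrogen, and the methoxy oxygen O6. In `C/[N:7]=[CH:5]/O` the carbon C5 carries a hydrogen and a hydroxyl group and is doubly bonded to N7, which bears a methyl group. Both channels share two changes: C1-O6 breaks, and C5-N7 drops to a single bond. They differ in how the four reacting atoms pair up. In channel 2, C1-N7 forms and O6-C5 forms, giving `[H]/N=[C:1](/C)[N:7](C)[C@@H:5](O)[O:6]C`. In channel 1, C1-C5 forms and O6-N7 forms, giving `[H]/N=[C:1](/C)[CH:5](O)[N:7](C)[O:6]C`. In each channel the reacting atoms form a ring of four atoms at the transition state.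

What would one say from the structures alone? The forecaster reasoned that in channel 2 the lone pair on N7 would act as a nucleophile toward an electrophilic C1, and that the departing methoxy oxygen would land on an electrophilic C5. It expected a donor to meet an acceptor at both new bonds, and it expected a strong carbon-oxygen bond to replace the one given up. The forecaster thought that such a transition state could be polarised and thereby stabilised. For channel 1 the forecaster argued that two electrophilic carbons would have to join, and that a nucleophilic oxygen would be forced onto a nucleophilic nitrogen. It expected the new oxygen-nitrogen bond to be weak and the transition state to have little charge stabilisation. The forecaster expected that channel 2 would have the lower barrier by a marked gap.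

Now the geometries. The saddle point of channel 2 shows lengths of 1.99 Å for C1-N7 and 1.73 Å for O6-C5 and 1.64 Å for C1-O6 at the transition state of channel 2. Within that ring, O6-C5 at the transition state of channel 2, 1.73 Å, is longer than C1-O6, 1.64 Å. The optimised saddle point of channel 1 has lengths of 1.93 Å for C1-C5 and 2.01 Å for O6-N7 and 1.98 Å for C1-O6 at the transition state of channel 1. For the bond common to both channels, C1-O6 at the transition state of channel 2, 1.64 Å, is shorter than that bond at the transition state of channel 1, 1.98 Å. A note on definitions: bond orders are Wiberg bond orders in the IAO basis and charges are IAO charges, at B3LYP-D3(BJ)/def2-SVP on the data set's geometries. On the two bonds to O6, at the transition state of channel 1, O6-N7 is less advanced than C1-O6. As to position, the transition state is central in both channels.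

For the energies, the level is B3LYP-D3/TZVP in the gas phase and the energies are given in electronic energy, unless something else is named; a barrier is counted from the separate reactants, each as the data set optimised it on its own. The energies are the RGD1 data set's own, at B3LYP-D3/TZVP; the set assigned each saddle point to its reaction with a trained classifier and reports no path followed from any of them at a DFT level; bond orders and charges are ours, at B3LYP-D3(BJ)/def2-SVP on the data set's geometries. On the ranking of the two barriers, the blind forecast that channel 2 would have the lower barrier holds: the barrier in electronic energy at B3LYP-D3/TZVP in the gas phase (above the separate reactants, each as the data set optimised it on its own) on channel 2, 55.6 kcal/mol, is lower than that on channel 1, 87.9 kcal/mol. In the calculation, channel 2 has the lower barrier of the two channels told here. The two saddle points are separated as follows: the barrier in electronic energy at B3LYP-D3/TZVP in the gas phase (above the separate reactants, each as the data set optimised it on its own) of channel 2 lies 32.3 kcal/mol below that of channel 1. The blind forecast of 18.0 kcal/mol for the gap by which channel 2 would lie below the other, both barriers taken in electronic energy at B3LYP-D3/TZVP in the gas phase (above the separate reactants, each as the data set optimised it on its own), came out 14.3 kcal/mol too small. Between the two product sides, the reaction energy in electronic energy at B3LYP-D3/TZVP in the gas phase (between the molecules of the two sides, each as the data set optimised it on its own) on channel 2, -16.6 kcal/mol, is lower than that on channel 1, 24.6 kcal/mol.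

Next the charges on the ring atoms. At the methoxy oxygen, the charge on O6 at the transition state of channel 2, -0.32 e, is more positive than that at the transition state of channel 1, -0.47 e. At the imidate carbon, the charge on C1 at the transition state of channel 1, 0.30 e, is more negative than that at the transition state of channel 2, 0.35 e. Does the charge on C1 go along with the barrier here? In this pair the lower barrier in electronic energy at B3LYP-D3/TZVP in the gas phase goes with the more positive charge on C1 at the transition state.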